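How high is the barrier of the step drawn below, and how far does that number differ from one level of theory to another?

In `CO/[C:3]([CH3:5])=[CH:4]/[C:1](C)=[O:9]>>CO[C:3](=[CH2:5])/[CH:4]=[C:1](/C)[OH:9]`, C3 carries a methoxy group and the methyl carbon C5, and it is double-bonded to C4. C4 bears one hydrogen and is joined to C1, which carries a methyl group and the carbonyl oxygen O9. H5 is one of the hydrogens on C5. The product has a hydroxyl group on C1 and a methylene end on C3, and the methoxy group stays where it was. H5 thus passes from C5 to O9: H5-C5 breaks and H5-O9 forms. In the same step C5-C3 rises to a double bond, C3-C4 drops to a single bond, C4-C1 rises to a double bond and C1-O9 drops to a single bond.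

The step drawn here, read from left to right, is a [1,5] sigmatropic shift of hydrogen from a methyl group, cis to the carbonyl group, to the oxygen of an enone or enal, giving a dienol.

The saddle point and the minima on both sides were optimised at B3LYP-D3(BJ)/def2-SVP, and each other level named below is a single point on those structures. How high does the saddle point lie above the reactant at each level? What separates the reactant from the product at each level?

Throughout, unless something else is named, an energy here is an electronic energy at B3LYP-D3(BJ)/def2-SVP in the gas phase, and a barrier is counted from the reactant at its lowest located minimum. The reference number for the answer is a barrier of 27.3 kcal/mol at B3LYP-D3(BJ)/def2-SVP in the gas phase, in electronic energy, above the reactant at its lowest located minimum. The first single point yields a barrier of 31.2 kcal/mol at B3LYP/6-31G(d)//B3LYP-D3(BJ)/def2-SVP in the gas phase, in electronic energy, above the reactant at its lowest located minimum. The next one, on a different basis set, brings a barrier of 28.3 kcal/mol at B3LYP-D3(BJ)/def2-TZVP//B3LYP-D3(BJ)/def2-SVP in the gas phase, in electronic energy, above the reactant at its lowest located minimum. That same basis set, under another density functional, gives a barrier of 29.6 kcal/mol at M06-2X/def2-TZVP//B3LYP-D3(BJ)/def2-SVP in the gas phase, in electronic energy, above the reactant at its lowest located minimum. Back on the basis set of the optimisation, the calculation reaches a barrier of 25.6 kcal/mol at PBE0-D3(BJ)/def2-SVP//B3LYP-D3(BJ)/def2-SVP in the gas phase, in electronic energy, above the reactant at its lowest located minimum. The last single point on these structures returns a barrier of 29.1 kcal/mol at ωB97X-D/def2-SVP//B3LYP-D3(BJ)/def2-SVP in the gas phase, in electronic energy, above the reactant at its lowest located minimum.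

Now the two minima, in the same sequence of levels. The reference here is a 9.4 kcal/mol reaction energy at B3LYP-D3(BJ)/def2-SVP in the gas phase, in electronic energy, between the reactant and the product, each at its lowest located minimum. The first single point yields a 14.3 kcal/mol reaction energy at B3LYP/6-31G(d)//B3LYP-D3(BJ)/def2-SVP in the gas phase, in electronic energy, between the reactant and the product, each at its lowest located minimum. The second brings a 9.8 kcal/mol reaction energy at B3LYP-D3(BJ)/def2-TZVP//B3LYP-D3(BJ)/def2-SVP in the gas phase, in electronic energy, between the reactant and the product, each at its lowest located minimum. The third gives an 8.4 kcal/mol reaction energy at M06-2X/def2-TZVP//B3LYP-D3(BJ)/def2-SVP in the gas phase, in electronic energy, between the reactant and the product, each at its lowest located minimum. The fourth reaches a 9.0 kcal/mol reaction energy at PBE0-D3(BJ)/def2-SVP//B3LYP-D3(BJ)/def2-SVP in the gas phase, in electronic energy, between the reactant and the product, each at its lowest located minimum. The fifth returns a 10.4 kcal/mol reaction energy at ωB97X-D/def2-SVP//B3LYP-D3(BJ)/def2-SVP in the gas phase, in electronic energy, between the reactant and the product, each at its lowest located minimum.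

It remains to set each barrier against the reference, level by level. To begin with, going from B3LYP-D3(BJ)/def2-SVP to B3LYP/6-31G(d)//B3LYP-D3(BJ)/def2-SVP, in electronic energy in the gas phase, raises the barrier, counted from the reactant at its lowest located minimum, by 3.9 kcal/mol. For the second single point, going from B3LYP-D3(BJ)/def2-SVP to B3LYP-D3(BJ)/def2-TZVP//B3LYP-D3(BJ)/def2-SVP, in electronic energy in the gas phase, moves the barrier, counted from the reactant at its lowest located minimum, by 1.0 kcal/mol, which counts as about the same. For the third, going from B3LYP-D3(BJ)/def2-SVP to M06-2X/def2-TZVP//B3LYP-D3(BJ)/def2-SVP, in electronic energy in the gas phase, raises the barrier, counted from the reactant at its lowest located minimum, by 2.3 kcal/mol. For the fourth, going from B3LYP-D3(BJ)/def2-SVP to PBE0-D3(BJ)/def2-SVP//B3LYP-D3(BJ)/def2-SVP, in electronic energy in the gas phase, lowers the barrier, counted from the reactant at its lowest located minimum, by 1.7 kcal/mol. Finally, going from B3LYP-D3(BJ)/def2-SVP to ωB97X-D/def2-SVP//B3LYP-D3(BJ)/def2-SVP, in electronic energy in the gas phase, raises the barrier, counted from the reactant at its lowest located minimum, by 1.8 kcal/mol.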